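How high is the barrier of this step, and how far does the number differ from one level of theory to another?

Start with the drawn molecules. In `[H]/[N:1]=[CH:2]/[CH:11]=[CH2:8]`, N1 carries one hydrogen and is doubly bonded to C2; C2 is joined to C11, and C11 is doubly bonded to the methylene end C8. In `O=[CH:10][NH2:9]`, C10 carries the oxygen, the hydrogen H10 and the nitrogen N9, and N9 carries H9 and one further hydrogen. Now read the products, `[CH2:11]1[CH2:8][CH:2]1[NH2:1]` and `O=[C:10]=[NH:9]`. The bonds C10-H10 and N9-H9 break, while H10-C11, H9-N1 and C2-C8 form. N9-C10 rises to a double bond, and C2-N1 and C11-C8 each drop to a single bond. C2, C8 and C11 make up a three-membered ring, with the amino group on C2.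

All of this belongs to one step, and at the saddle point the reacting atoms form a ring of eight atoms. That saddle point and the minima on both sides were optimised at B3LYP-D3(BJ)/def2-SVP, and every other level is a single point on those geometries. What does each other level do to the barrier? How high is the barrier at each level? Where does the reaction energy stand?

Energies are given in electronic energy at B3LYP-D3(BJ)/def2-SVP in the gas phase, unless something else is named, and a barrier is counted from the separated molecules. Start on the same basis set: set against B3LYP-D3(BJ)/def2-SVP, B3LYP/def2-SVP//B3LYP-D3(BJ)/def2-SVP raises the barrier, counted from the separated molecules, by 4.6 kcal/mol, both in electronic energy in the gas phase. With another functional and another basis set, set against B3LYP-D3(BJ)/def2-SVP, M06-2X/def2-TZVP//B3LYP-D3(BJ)/def2-SVP raises the barrier, counted from the separated molecules, by 10.9 kcal/mol, both in electronic energy in the gas phase. On that same basis set, with a further functional, set against B3LYP-D3(BJ)/def2-SVP, ωB97M-V/def2-TZVP//B3LYP-D3(BJ)/def2-SVP raises the barrier, counted from the separated molecules, by 13.2 kcal/mol, both in electronic energy in the gas phase.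

What, then, are the barriers themselves? With the saddle point and the minima on both sides kept as optimised at B3LYP-D3(BJ)/def2-SVP, the barrier in electronic energy above the separated molecules in the gas phase comes to 56.4 kcal/mol at B3LYP-D3(BJ)/def2-SVP, 61.1 kcal/mol at B3LYP/def2-SVP, 67.4 kcal/mol at M06-2X/def2-TZVP and 69.7 kcal/mol at ωB97M-V/def2-TZVP.

Now the reaction energies, in the same order of levels. First stands a 2.3 kcal/mol reaction energy in electronic energy between the separate, relaxed molecules of the two sides at B3LYP-D3(BJ)/def2-SVP in the gas phase. Next comes a 2.4 kcal/mol reaction energy in electronic energy between the separate, relaxed molecules of the two sides at B3LYP/def2-SVP//B3LYP-D3(BJ)/def2-SVP in the gas phase. Then comes a -3.2 kcal/mol reaction energy in electronic energy between the separate, relaxed molecules of the two sides at M06-2X/def2-TZVP//B3LYP-D3(BJ)/def2-SVP in the gas phase, and the fourth is a -0.7 kcal/mol reaction energy in electronic energy between the separate, relaxed molecules of the two sides at ωB97M-V/def2-TZVP//B3LYP-D3(BJ)/def2-SVP in the gas phase.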